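Take the reaction as drawn, `[CH:1]#[N+:4][CH2-:5].C[C:2]#[C:3]c1cccnc1>>C[C:2]1=[C:3](c2cccnc2)[CH:1]=[N:4][CH2:5]1`, and look at which groups sit on the atoms that react. The step drawn here, read from left to right, is a 1,3-dipolar cycloaddition of a nitrile ylide to an alkyne. Which molecule is the nitrile ylide? It is `[CH:1]#[N+:4][CH2-:5]`, a chain of three heavy atoms: C1, N4 and C5. C1 carries one hydrogen and is drawn with a triple bond to N4. N4, in the middle, carries the formal positive charge and no substituent. C5 is a methylene end, with two hydrogens and the formal negative charge. And the alkyne? It is `C[C:2]#[C:3]c1cccnc1`, with its triple bond between C2 and C3. Neither of these two carbons bears a hydrogen. C2 carries a methyl group. C3 carries a pyridine ring, joined through a ring carbon that stands two bonds from the ring nitrogen. Which end of the ylide meets which end of the alkyne? C1 meets C3, the carbon with the pyridine ring, and C1-C3 forms. C5 meets C2, the carbon with the methyl group, and C5-C2 forms. C3-C2, a triple bond as drawn, drops to a double bond. What comes out is `C[C:2]1=[C:3](c2cccnc2)[CH:1]=[N:4][CH2:5]1`, a five-membered ring of C1, C3, C2, C5 and N4. In it C1 still bears its hydrogen and is drawn with a double bond to N4, C3 still bears the pyridine ring, C2 still bears the methyl group, and C5 stands as a methylene group between N4 and C2. The formal charges of the ylide are gone, and the pyridine ring keeps all its bonds as drawn. Barriers from the separated molecules, in electronic energy, in the gas phase, on geometries optimised at B3LYP-D3(BJ)/def2-SVP. From B3LYP/def2-SVP to B3LYP-D3(BJ)/def2-SVP this step's barrier goes from 15.6 kcal/mol to 9.3 kcal/mol: by -6.3 kcal/mol. Its class, 50 steps computed alike, has a median of -6.4 kcal/mol for that change, with eight of ten from -11.5 kcal/mol to -5.5 kcal/mol: this step lies inside that span. In eight of ten or more of these steps the class's median, added to the barrier at B3LYP/def2-SVP, gave the barrier at B3LYP-D3(BJ)/def2-SVP to within 5.1 kcal/mol: on a next step of the class computed alike allow for that much. On this step itself 15.6 kcal/mol with the median added gives 9.2 kcal/mol, 0.1 kcal/mol from the 9.3 kcal/mol at B3LYP-D3(BJ)/def2-SVP: within that allowance; with nothing added the two barriers lie 6.3 kcal/mol apart; this step is itself among the 50 steps counted.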